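I start with what the forecaster could see: the structures, the bonds that change, the level, the medium. It could see no number of the calculation. I take the same view. The step as drawn is `C[C:8]1=[C:6](F)[CH2:1]O[CH2:4]1>>C[c:8]1[c:6](F)[cH:1]o[cH:4]1.[H][H]`. As drawn, from left to right, this step is a loss of dihydrogen from a five-membered ring (a 1,4-elimination across the ring). I read the ring first. It has five atoms: C1, the oxygen, C4, C8 and C6. The drawn double bond joins C6 and C8. C6 bears the fluorine and C8 bears the methyl group. C1 and C4 are both bonded to the oxygen, and each carries two hydrogens. Two bonds break, H1-C1 and C4-H4. One forms, H1-H4. The hydrogens leave as `[H][H]`, and the ring stays behind as `Cc1cocc1F`.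

Now I follow the forecaster. The forecaster reasoned that two carbon-hydrogen bonds must stretch while the two hydrogens meet. The forecaster judged that geometric demand severe. It reasoned that H1-H4 would give little stabilization until nearly formed. The forecaster thought the stabilization of the new ring would be only partly developed at the transition state. The forecaster concluded with one firm figure for the barrier.

Then the substituents. They should perturb the picture only modestly. The forecaster reasoned that the fluorine on C6 would make H1 somewhat more willing to leave C1. It reasoned that the methyl group on C8 would slightly retard the loss of H4 from C4. The forecaster expected C4-H4 to be a little less stretched than H1-C1. It expected H1-H4 to be short already and still above its final length. The forecaster reasoned that the transition state would sit in the middle of the path because both breaking bonds would be stretched alike.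

That is the forecast. I turn to the calculation. What follows is free energy (low modes after Grimme, 1 atm) at ωB97M-V/def2-TZVP on geometries from B3LYP-D3(BJ)/def2-SVP in the gas phase wherever nothing else is named, with each barrier counted from the minimum at the reactant end of the path. How high is the climb? The calculation gives a 52.9 kcal/mol barrier in free energy (low modes after Grimme, 1 atm) above the minimum at the reactant end of the path at ωB97M-V/def2-TZVP//B3LYP-D3(BJ)/def2-SVP in the gas phase. The blind forecast of 47.0 kcal/mol for the barrier in free energy (low modes after Grimme, 1 atm) above the minimum at the reactant end of the path at ωB97M-V/def2-TZVP//B3LYP-D3(BJ)/def2-SVP in the gas phase lies 5.9 kcal/mol under the calculated value. I take that number and move on. Next comes a 9.2 kcal/mol reaction energy in free energy (low modes after Grimme, 1 atm) between the minima at the two ends of the path at ωB97M-V/def2-TZVP//B3LYP-D3(BJ)/def2-SVP in the gas phase. The path has a single stage. The transition state carries a single imaginary frequency of 1570i cm-1.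

Now the geometry, one bond at a time. I begin with the new bond. The path ends with H1-H4 measuring 0.76 Å at the product end of the path. The saddle point has H1-H4 measuring 1.05 Å at the transition state. The forecast of 1.00 Å for H1-H4 is 0.05 Å shorter than the calculated value and counts as a hit.

Next is the breaking bond beside the methyl-bearing carbon. The path opens with C4-H4 measuring 1.11 Å at the reactant end of the path. In the optimised saddle structure I find C4-H4 measuring 1.51 Å at the transition state. The forecast of 1.42 Å for C4-H4 is 0.09 Å shorter than the calculated value and counts as a hit.

The bond beside the fluorine-bearing carbon comes next. On that side the reactant has H1-C1 measuring 1.11 Å at the reactant end of the path. H1-C1 at the transition state, 1.52 Å, and C4-H4, 1.51 Å, are about the same.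

How far has each bond come? Bond orders are Wiberg bond orders in the IAO basis and charges are IAO charges, at B3LYP-D3(BJ)/def2-SVP. The saddle point shows a bond order of 0.44 for H1-H4 at the transition state, a bond order of 0.45 for H1-C1 and a bond order of 0.46 for C4-H4. The ring has its own values: a bond order of 1.21 for C1-C6, a bond order of 1.22 for C8-C4 and a bond order of 1.53 for C6-C8. I check the two departing hydrogens as well. The reactant has H1 with a charge of 0.13 e at the reactant end of the path and H4 with a charge of 0.12 e. The saddle point has H1 with a charge of 0.00 e at the transition state and H4 with a charge of -0.01 e.

Now progress, bond by bond. H1-H4 has made 44% of its change in bond order. H1-C1 has made 52% of its change in bond order. C4-H4 has made 51% of its change in bond order. H1-C1 and C4-H4 are about equally far along at the transition state, and along the path H1-C1 and C4-H4 change together. On average the three forming and breaking bonds stand at 49% of their change in bond order at the transition state. The same structure has a synchronicity of 0.95 at the transition state. That leaves the place of the saddle point on the path: the blind forecast that the transition state would be central holds: the transition state is central.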